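The drawing of `N#CC[C:2]1=[CH:6][CH:4]=[CH:9][C@H:5]1[SiH3:3]` shows a ring of five carbons with the silyl group on C5, the one saturated ring carbon. C5 has two ring neighbours. C9 bears hydrogen alone, and C2 bears the cyanomethyl group. C2-C6 and C4-C9 are drawn as double bonds, C6-C4 as a single bond. Where can the silyl group go from C5? The drawing allows either neighbour.

Path 2 takes it to C2: `N#CC[C:2]1=[CH:6][CH:4]=[CH:9][C@H:5]1[SiH3:3]>>N#CC[C@:2]1([SiH3:3])[CH:6]=[CH:4][CH:9]=[CH:5]1`. Here Si3-C2 forms and Si3-C5 breaks. C5-C9 and C6-C4 rise to double bonds, while C2-C6 and C4-C9 drop to single bonds. The product, `N#CCC1([SiH3])C=CC=C1`, has the silyl and cyanomethyl groups on one carbon, and that carbon has no hydrogen.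

Path 1 takes it to C9: `N#CC[C:2]1=[CH:6][CH:4]=[CH:9][C@@H:5]1[SiH3:3]>>N#CC[C:2]1=[CH:5][C@@H:9]([SiH3:3])[CH:4]=[CH:6]1`. Here Si3-C9 forms and Si3-C5 breaks. C5-C2 and C4-C6 rise to double bonds, while C9-C4 and C6-C2 drop to single bonds. In `N#CC[C:2]1=[CH:5][C@@H:9]([SiH3:3])[CH:4]=[CH:6]1` the cyanomethyl group stays on C2, and C9 carries the silyl group and its hydrogen. The reactants drawn for the two paths are mirror images, and either enantiomer can take either path.

Each path breaks one silicon-carbon bond and makes one, so the two differ in the receiving carbon. What could that difference do? The forecaster reasoned that the answer would lie in that carbon. It thought that the cyanomethyl group would give path 2 some electronic help at C2. The forecaster argued that a silyl group approaching C2 would meet a substituent already there and bend it aside. Delivery to C9 should carry no such penalty. The forecaster judged that the penalty would outweigh the help. The forecaster expected that path 1 would have the lower barrier.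

What follows is electronic energy at ωB97M-V/def2-TZVP on geometries from B3LYP-D3(BJ)/def2-SVP in the gas phase wherever nothing else is named, with each barrier counted from the reactant at its lowest located minimum. The blind forecast that path 1 would have the lower barrier does not hold: the barrier in electronic energy above the reactant at its lowest located minimum at ωB97M-V/def2-TZVP//B3LYP-D3(BJ)/def2-SVP in the gas phase on path 2, 13.8 kcal/mol, and that on path 1, 13.0 kcal/mol, are about the same.

How wide is the gap between the two transition states? As computed, the barrier in electronic energy above the reactant at its lowest located minimum at ωB97M-V/def2-TZVP//B3LYP-D3(BJ)/def2-SVP in the gas phase of path 1 and that of path 2 lie 0.8 kcal/mol apart, which counts as about the same. Does that gap name one path? Path 1 and path 2 lie too close to name a winner.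

Next comes the structure of the two transition states: how far has the new silicon-carbon bond come on each path? Bond orders are Wiberg bond orders in the IAO basis, at B3LYP-D3(BJ)/def2-SVP. Si3-C2 has covered 52% of the way to its product bond order at the transition state of path 2. Si3-C9 has covered 50% of the way to its product bond order at the transition state of path 1.

Where does each transition state stand along its path? The transition state is central in both paths. And what of the bond changes taken over the whole shift? The two paths are about the same in the mean share of their change in bond order that the two forming and breaking bonds have made, the share of its change in bond order that Si3-C5 has made and the synchronicity, all at the transition state.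

The paths end at two different structures, those drawn above. What separates them in energy? In the calculation, the reaction energy in electronic energy between the separate, relaxed molecules of the two sides at ωB97M-V/def2-TZVP//B3LYP-D3(BJ)/def2-SVP in the gas phase on path 1, -0.5 kcal/mol, is lower than that on path 2, 3.1 kcal/mol.

One check remains: what do the barriers come to with the method used for the geometries? The calculation finds that the barrier in electronic energy above the reactant at its lowest located minimum at B3LYP-D3(BJ)/def2-SVP in the gas phase on path 2, 15.4 kcal/mol, and that on path 1, 14.4 kcal/mol, are about the same.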